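In `c12ccc(=O)oc2cc(OCCCN(Cc2ccccc2)C[C:2]#[CH:7])cc1.[N+:3](=[N:5]c1ccc(OC)cc1)=[N-:6]>>[c:2]1(CN(CCCOc2cc3oc(ccc3cc2)=O)Cc2ccccc2)[cH:7][n:5]([n:3][n:6]1)-c1ccc(cc1)OC`, C7 is the terminal carbon of the alkyne and bears one hydrogen. Its partner across the triple bond, C2, carries a methylene group joined to a tertiary amine nitrogen. That nitrogen also holds a benzyl group and a three-carbon chain, which ends in an ether oxygen on a fused bicyclic lactone. In the anisyl azide, N5 stands on the aromatic ring, para to the methoxy group. N3 is the central nitrogen and bears the formal positive charge, and N6 is the terminal nitrogen and bears the formal negative charge. As drawn, the step is a cycloaddition of an azide to a terminal alkyne that gives the 1,4-triazole.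

Two bonds form, C7-N5 and C2-N6, and they close a triazole ring; no bond breaks as drawn. In the product the anisyl group stands on N5, next to C7, which keeps its hydrogen, while the methylene group stands on C2, next to N6. Several questions are open. Do the two new bonds have equal lengths at the saddle point, or is one shorter? How much of the triple bond and of the two drawn nitrogen-nitrogen double bonds remains there? Which partner gives up charge? How high is the barrier, and where does the step end? The source of both geometries and energies is OrbMol v2, a neural network potential. The potential aims to copy ωB97M-V/def2-TZVPD. A small network trained on like steps at the potential's target DFT level corrected geometries and energies alike.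

The transition state shows lengths of 2.15 Å for C7-N5 and 2.10 Å for C2-N6 in the transition structure. Here, GFN2-xTB supplied charges and Wiberg bond orders. The two new bonds carry a bond order of 0.25 for C7-N5 at the transition state and a bond order of 0.29 for C2-N6. The alkyne unit in the same structure has a bond order of 2.57 for C7-C2. The azide unit has a bond order of 1.46 for N5-N3 and a bond order of 2.03 for N3-N6.

Charge between the partners comes next: the substrate has given up electron density at the saddle point, and the anisyl azide has taken up electron density at the transition state.

The energies remain. For these numbers, gas-phase electronic energy is meant, measured from the complex of the two partners. To reach the transition state, the two partners face a 25.0 kcal/mol barrier. The triazole of the product shows C7-N5 of length 1.35 Å at the product end and a C2-N6 distance of 1.36 Å at the path's end. For the whole step the calculation finds a -69.9 kcal/mol reaction energy from the first minimum to the last. One arrangement and conformer of the partners was followed, and a lower one may exist.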